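How high is the barrier of this ring closure, and how far does the number differ from one level of theory to another?

Start with the ring in which the bonds change, the six reacting atoms at the saddle point of this step: `Br/[CH:1]=[CH:7]/[CH:8]=[CH2:9].Brc1ccc(C[CH:6]=[O:4])cc1>>Brc1ccc(C[C@@H:6]2[C@@H:1](Br)[CH:7]=[CH:8][CH2:9][O:4]2)cc1`. Walk round that ring and you meet C1, C7, C8, C9, O4 and C6, and then C1 again. The step drawn here, read from left to right, is a hetero-Diels-Alder reaction of a diene with a heterodienophile.

Now read the drawing slowly. In `[CH2:9]=[CH:8]/[CH:7]=[CH:1]/Br`, C1 carries the bromine and is double-bonded to C7, C7 is joined to C8, and C8 is double-bonded to the methylene end C9. In `[O:4]=[CH:6]Cc1ccc(Br)cc1`, C6 is double-bonded to O4 and carries the side chain with the brominated benzene ring. Two bonds form, C1-C6 and C9-O4. C1-C7 drops to a single bond, and so do C8-C9 and C6-O4, while C7-C8 rises to a double bond. The product `Brc1ccc(C[C@H:6]2[O:4][CH2:9][CH:8]=[CH:7][C@@H:1]2Br)cc1` holds a six-membered ring with one oxygen in it and a double bond between C7 and C8.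

The saddle point and the minima on both sides were optimised at B3LYP-D3(BJ)/def2-SVP, and the shape of the transition state is exo. Every other level here is a single point on those structures. So, what height does the saddle point have at its own level? What do M06-2X/6-31G(d) and M06-2X/def2-TZVP give? And what shift separates each of them from the geometry's own level?

Unless the sentence names something else, read every energy as electronic energy at B3LYP-D3(BJ)/def2-SVP in the gas phase and every barrier as measured from the separated molecules. The step needs a 16.9 kcal/mol barrier above the separated molecules, in electronic energy at B3LYP-D3(BJ)/def2-SVP in the gas phase. The next single point brings a 19.4 kcal/mol barrier above the separated molecules, in electronic energy at M06-2X/6-31G(d)//B3LYP-D3(BJ)/def2-SVP in the gas phase. The remaining one brings a 23.4 kcal/mol barrier above the separated molecules, in electronic energy at M06-2X/def2-TZVP//B3LYP-D3(BJ)/def2-SVP in the gas phase.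

Now the two ends of the step. The optimised minima give a reaction energy that comes to -31.1 kcal/mol between the separate, relaxed molecules of the two sides, in electronic energy at B3LYP-D3(BJ)/def2-SVP in the gas phase. The next single point brings a reaction energy that comes to -37.2 kcal/mol between the separate, relaxed molecules of the two sides, in electronic energy at M06-2X/6-31G(d)//B3LYP-D3(BJ)/def2-SVP in the gas phase. The remaining one brings a reaction energy that comes to -31.5 kcal/mol between the separate, relaxed molecules of the two sides, in electronic energy at M06-2X/def2-TZVP//B3LYP-D3(BJ)/def2-SVP in the gas phase.

Last, take the barriers again and set each against the geometry's own level, in the same order. From B3LYP-D3(BJ)/def2-SVP to M06-2X/6-31G(d)//B3LYP-D3(BJ)/def2-SVP the barrier, counted from the separated molecules, rises by 2.5 kcal/mol; both barriers are in electronic energy in the gas phase. Next, from B3LYP-D3(BJ)/def2-SVP to M06-2X/def2-TZVP//B3LYP-D3(BJ)/def2-SVP the barrier, counted from the separated molecules, rises by 6.5 kcal/mol; both barriers are in electronic energy in the gas phase.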